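The forecaster saw the drawn structures and was given the bonds that change. It saw no number of the calculation. The reaction as drawn is `Cc1cc(-c2csc(NC(=O)[C@@H](N)[N@@H+:8]([C@H](C(=O)O)C(C)C)[C@@](C)(Oc3ccccc3)[O-:10])n2)c(C)n1C.c1c[nH:6][c:5](cc1)=[O:2]>>c1(c(C)n(C)c(C)c1)-c1csc(NC([C@@H](N)[N:8]([C@@H](C(C)C)C(=O)O)[C@@]([OH:10])(C)Oc2ccccc2)=O)n1.c1cc[c:5]([OH:2])[n:6]c1`.

What happens here is a proton relay by way of 2-pyridone which converts a zwitterionic tetrahedral adduct into the neutral one.

What do the structures show? The substrate carries H8 on a formally positive N8, and the neighbouring carbon bears a formally negative O10. The pyridone carries H6 on N6, and O2 stands on C5. In the products the former H6 sits on O10 and the former H8 sits on O2. Two bonds form, O10-H6 and H8-O2, and two break, N8-H8 and N6-H6.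

What barrier should such a step have? The forecaster reasoned that the separated charges would be poorly stabilized in the gas phase. It judged the alkoxide to be very basic and the ammonium to be a strong acid. Both contacts between the partners should be short in the reactant, with the heavy atoms pressed together, so little reorganization should be needed. The barrier should involve proton motion almost entirely. Zero-point loss in the stretching modes of the moving protons should reduce it further.

Where should H6 stand at the transition state? The forecaster judged the alkoxide to be the strongest base present. It reasoned that the N6-H6 bond would be fairly acidic, since its loss would give a delocalized anion. The forecaster concluded that H6 would move first. It reasoned that the top of the barrier would come as an ion pair formed. It expected H6 slightly past the midpoint of the gap toward O10. N6-H6 should be clearly stretched from a normal bond, and O10-H6 should be slightly the shorter of the two.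

How high is the barrier in the calculation?

The energies and geometries were produced by a neural network potential, OrbMol v2. Gas-phase free energy (298 K, 1 atm, Grimme's treatment of low modes) is meant, counted from the path's first minimum; at the start of the path the molecules lie together as a single complex. For this step the calculation arrives at a 3.6 kcal/mol barrier. The blind guess of 3.0 kcal/mol for the barrier proved 0.6 kcal/mol too low. The start is one located arrangement of the partners, in one conformer, which need not be the lowest.

How does H8 stand between N8 and O2? The reactant has N8-H8 at 1.03 Å at the start of the path. The saddle point shows N8-H8 of length 1.19 Å in the transition structure and H8-O2 at 1.33 Å at the saddle. In the product the computation finds H8-O2 at 1.00 Å at the product end. GFN2-xTB supplied the Wiberg bond orders. For the same proton, the saddle point shows N8-H8 with a bond order of 0.54 in the transition structure and H8-O2 with a bond order of 0.33. In the pyridone ring, the same structure has O2-C5 with a bond order of 1.31.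

And H6, on the side of N6? The reactant has N6-H6 at 1.05 Å at the reactant end. The saddle point shows N6-H6 measuring 1.55 Å in the transition state. The forecast of 1.28 Å for N6-H6 was 0.27 Å too short. Beside that length stands N6-H6 with a bond order of 0.18.

What remains is H6 on the side of O10. In the product the computation finds O10-H6 at 1.00 Å at the end of the path. The saddle point shows O10-H6 with a bond order of 0.68 at the saddle and O10-H6 at 1.05 Å in the transition state. The guess of 1.20 Å for O10-H6 turned out 0.15 Å too long. The potential was fitted to ωB97M-V/def2-TZVPD. The energy of the saddle point was lowered by three tenths of a kcal/mol, to agree with DFT on related steps. Not drawn is a hydrogen bond at all three points, from a hydrogen on nitrogen of the substrate to O10.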